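The frontier orbitals of the two molecules open this case, and partner A is `C=C[C:6]#[N+:9][O-:5]`, which bears O5, C6 and N9, and partner B is `[O:1]=[CH:7]c1cccs1`, which bears O1 and C7. For partner A the calculation places the HOMO of partner A at -6.8 eV at B3LYP-D3(BJ)/def2-SVP and the LUMO of partner A at -1.6 eV at B3LYP-D3(BJ)/def2-SVP. Partner B has the HOMO of partner B at -7.1 eV at B3LYP-D3(BJ)/def2-SVP and the LUMO of partner B at -2.1 eV at B3LYP-D3(BJ)/def2-SVP. What these levels bear on becomes clear once the step itself is in view, and it is drawn as `C=C[C:6]#[N+:9][O-:5].c1csc([CH:7]=[O:1])c1>>C=C[C:6]1=[N:9][O:5][C@@H:7](c2cccs2)[O:1]1`. The step drawn here, read from left to right, is a 1,3-dipolar cycloaddition of a nitrile oxide to a carbonyl group.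

The structures settle a good deal before any energy enters. On the left, C6 is triply bonded to N9, which carries a formal positive charge, and N9 is joined to O5, which carries a formal negative charge. A vinyl group stands on C6. In the second molecule, C7 is doubly bonded to O1 and bears a hydrogen and a thiophene ring. Two bonds form, C6-O1 and O5-C7, and the product ring holds five atoms. C6-N9 is drawn as a double bond on the right, and O1-C7 drops to a single bond. Several questions stay open. How long are the new contacts at the saddle point? How far has each bond travelled there? Which partner gives electrons to the other? What does the whole change cost?

The optimised saddle point has C6-O1 at 1.90 Å and O5-C7 at 2.20 Å at the transition state. Next come C6-O1 at 1.36 Å at the product end of the path and O5-C7 at 1.43 Å. For the measures of bonding that now enter, the charges are IAO charges and the bond orders are of Wiberg's kind, in the IAO basis, at B3LYP-D3(BJ)/def2-SVP. The new contacts show a bond order of 0.36 for C6-O1 at the transition state and a bond order of 0.27 for O5-C7. Among the bonds already present stand a bond order of 2.03 for C6-N9, a bond order of 1.49 for O1-C7 and a bond order of 1.34 for N9-O5. How far along is this point? C6-O1 has covered 34% of the way to its product bond order, and O5-C7 has covered 28% of the way to its product bond order. On average the two forming bonds stand at 31% of their change in bond order, and the transition state is early. The calculation also has a synchronicity of 0.90 at the transition state, and along the path the bonds change in one stage.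

Now the direction of electron flow. The orbitals from the opening offer one measure: the gap from the HOMO of partner A to the LUMO of partner B at B3LYP-D3(BJ)/def2-SVP, 4.7 eV, is smaller than the gap from the HOMO of partner B to the LUMO of partner A at B3LYP-D3(BJ)/def2-SVP, 5.5 eV. The charges offer another: partner A has given up 0.04 e of charge at the transition state, and partner B has taken up 0.04 e of charge at the transition state.

That leaves the cost of the step. Unless something else is named, an energy here is an electronic energy at ωB97M-V/def2-TZVP on geometries from B3LYP-D3(BJ)/def2-SVP in the gas phase and a barrier is counted from the separated molecules. The climb to the saddle point comes out as a barrier of 12.2 kcal/mol above the separated molecules, in electronic energy at ωB97M-V/def2-TZVP//B3LYP-D3(BJ)/def2-SVP in the gas phase. What does it take to bend each partner into shape, and what do the partners return through their contact? The 25.3 kcal/mol of electronic energy to distort partner A, the 3.9 kcal/mol of electronic energy to distort partner B and the electronic interaction energy of -20.1 kcal/mol between them add up to the barrier of 9.1 kcal/mol in electronic energy above the separated molecules at B3LYP-D3(BJ)/def2-SVP in the gas phase. Where does the step end? The calculation closes it with a reaction energy that comes to -36.8 kcal/mol between the separate, relaxed molecules of the two sides, in electronic energy at ωB97M-V/def2-TZVP//B3LYP-D3(BJ)/def2-SVP in the gas phase.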